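`O=[S:4](C1CC1)C1CC1.C[C:1](=[O:7])[O:9][OH:6]`

What sits on the reacting atoms? S4 carries two cyclopropyl groups and one oxygen. O6 carries H6 and is joined to O9, and O9 sits on C1, which bears a methyl group and the carbonyl oxygen O7. The reaction as drawn is `O=[S:4](C1CC1)C1CC1.C[C:1](=[O:7])[O:9][OH:6]>>O=[S:4](C1CC1)(C1CC1)=[O:6].C[C:1]([OH:7])=[O:9]`. As drawn, from left to right, this step is an oxidation of a sulfoxide to a sulfone by a peracid.

Which bonds must change? As drawn, S4-O6 forms and H6-O7 forms. O6-H6 breaks and O6-O9 breaks. O9-C1 rises to a double bond and C1-O7 drops to a single bond.

How high should the barrier be? The forecaster pictured a cyclic transition state with sulfur attacking O6 and H6 moving to O7. The forecaster reasoned that no charge separation would build up and that this would keep the barrier down. The acetyl group should make O6 electrophilic and O7 a good proton acceptor. The forecaster reasoned that the sulfoxide oxygen would pull density from sulfur and that the barrier should exceed that of a sulfide. The forecaster argued that the cyclopropyl groups would add to the barrier.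

And the overall energy? The forecaster reasoned that a weak oxygen-oxygen bond would give way to a very strong sulfur-oxygen bond. Sulfone formation should be strongly exothermic.

What does the calculation say on the height? What follows is electronic energy at ωB97M-V/def2-TZVP on geometries from B3LYP-D3(BJ)/def2-SVP in the gas phase wherever nothing else is named, with each barrier counted from the separated molecules. The calculation finds a 17.5 kcal/mol barrier in electronic energy above the separated molecules at ωB97M-V/def2-TZVP//B3LYP-D3(BJ)/def2-SVP in the gas phase. The blind forecast of 19.0 kcal/mol for the barrier in electronic energy above the separated molecules at ωB97M-V/def2-TZVP//B3LYP-D3(BJ)/def2-SVP in the gas phase lies 1.5 kcal/mol over the calculated value and counts as a hit.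

Which number does each kind of energy give? Zero-point energy brings a 17.5 kcal/mol barrier in electronic energy with zero-point energy above the separated molecules at ωB97M-V/def2-TZVP//B3LYP-D3(BJ)/def2-SVP in the gas phase. Enthalpy brings a 17.6 kcal/mol barrier in enthalpy above the separated molecules at ωB97M-V/def2-TZVP//B3LYP-D3(BJ)/def2-SVP in the gas phase. The free energy of activation is the gap in free energy between the saddle point and the starting molecules, the quantity that fixes the rate. The harmonic treatment gives a 28.8 kcal/mol barrier in free energy (harmonic, 1 atm) above the separated molecules at ωB97M-V/def2-TZVP//B3LYP-D3(BJ)/def2-SVP in the gas phase. The low modes after Grimme bring a 30.1 kcal/mol barrier in free energy (low modes after Grimme, 1 atm) above the separated molecules at ωB97M-V/def2-TZVP//B3LYP-D3(BJ)/def2-SVP in the gas phase. For the other standard state, the harmonic treatment gives a 26.9 kcal/mol barrier in free energy (harmonic, 1 M) above the separated molecules at ωB97M-V/def2-TZVP//B3LYP-D3(BJ)/def2-SVP in the gas phase. The low modes after Grimme then give a 28.2 kcal/mol barrier in free energy (low modes after Grimme, 1 M) above the separated molecules at ωB97M-V/def2-TZVP//B3LYP-D3(BJ)/def2-SVP in the gas phase.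

What do other levels give on the same geometries? The barrier in electronic energy above the separated molecules in the gas phase, always with the saddle point and the minima on both sides as optimised at B3LYP-D3(BJ)/def2-SVP, comes to 6.8 kcal/mol at B3LYP-D3(BJ)/def2-SVP, 4.7 kcal/mol at B3LYP-D3(BJ)/6-31G(d), 6.6 kcal/mol at B3LYP-D3(BJ)/def2-TZVP, 10.5 kcal/mol at PBE0-D3(BJ)/def2-TZVP and 17.5 kcal/mol at ωB97M-V/def2-TZVP. Then the shifts one by one: set against B3LYP-D3(BJ)/def2-SVP, B3LYP-D3(BJ)/6-31G(d)//B3LYP-D3(BJ)/def2-SVP lowers the barrier, counted from the separated molecules, by 2.1 kcal/mol, both in electronic energy in the gas phase. Likewise, set against B3LYP-D3(BJ)/def2-SVP, B3LYP-D3(BJ)/def2-TZVP//B3LYP-D3(BJ)/def2-SVP moves the barrier, counted from the separated molecules, by 0.2 kcal/mol, which counts as about the same, both in electronic energy in the gas phase. Finally, set against B3LYP-D3(BJ)/def2-SVP, PBE0-D3(BJ)/def2-TZVP//B3LYP-D3(BJ)/def2-SVP raises the barrier, counted from the separated molecules, by 3.7 kcal/mol, both in electronic energy in the gas phase.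

Where does the step lead? The path ends with a reaction energy in electronic energy between the minima at the two ends of the path at ωB97M-V/def2-TZVP//B3LYP-D3(BJ)/def2-SVP in the gas phase that comes to -79.5 kcal/mol. The geometry's own level has a reaction energy in electronic energy between the minima at the two ends of the path at B3LYP-D3(BJ)/def2-SVP in the gas phase that comes to -66.3 kcal/mol. The separated molecules yield a reaction energy in electronic energy between the separate, relaxed molecules of the two sides at ωB97M-V/def2-TZVP//B3LYP-D3(BJ)/def2-SVP in the gas phase that comes to -72.0 kcal/mol. The blind forecast of -60.0 kcal/mol for the reaction energy in electronic energy between the separate, relaxed molecules of the two sides at ωB97M-V/def2-TZVP//B3LYP-D3(BJ)/def2-SVP in the gas phase lies 12.0 kcal/mol over the calculated value.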